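In the step `CC(=O)[N-:4][N+:6](C)=[CH2:7].CO/[CH:2]=[CH:8]/C>>CO[C@@H:2]1[CH2:7][N:6](C)[N:4](C(C)=O)[C@H:8]1C`, which bonds change between the labelled atoms, and what barrier does the calculation give it?

In `[CH2:7]=[N+:6](C)[N-:4]C(C)=O` an acetyl group sits on N4, which carries the formal negative charge; its neighbour N6 carries the formal positive charge and a methyl group, and N6 is double-bonded to C7, a methylene end with two hydrogens. In `C/[CH:8]=[CH:2]/OC` a methoxy group sits on C2 and a methyl group on C8; each of these two carbons also bears one hydrogen, and the C2-C8 double bond is drawn trans.

As drawn, from left to right, this step is a 1,3-dipolar cycloaddition of an azomethine imine to an alkene.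

The three-atom unit has N4 and C7 as its ends, with N6 between them. The alkene offers C2 and C8. As drawn, C7 pairs with C2, the carbon with the methoxy group, and N4 pairs with C8, the carbon with the methyl group. Two bonds form: C7-C2 and N4-C8. In the same step C7-N6 drops to a single bond, and C2-C8 drops to a single bond.

The product `CO[C@@H:2]1[CH2:7][N:6](C)[N:4](C(C)=O)[C@H:8]1C` has a new five-membered ring of C2, C7, N6, N4 and C8, with its two nitrogens adjacent. The formal charges are gone: N4 is a neutral ring nitrogen bearing the acetyl group, and N6 is a neutral ring nitrogen bearing the methyl group. C7 is a ring methylene, while C2 and C8 are drawn as stereocentres, bearing the methoxy group and the methyl group respectively.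

Counted from the separated molecules: electronic energies, gas phase, geometries from B3LYP-D3(BJ)/def2-SVP throughout.

From B3LYP-D3(BJ)/def2-SVP to B3LYP-D3(BJ)/def2-TZVP this step's barrier goes from 9.7 kcal/mol to 13.8 kcal/mol: by +4.1 kcal/mol.

Eight of ten of the 95 steps of its class computed alike show a move between +3.5 kcal/mol and +5.0 kcal/mol, with a median of +4.2 kcal/mol: this step lies inside that span.

A next step of this class computed alike: its barrier at B3LYP-D3(BJ)/def2-SVP plus the class's median, give or take 0.8 kcal/mol, is what to expect at B3LYP-D3(BJ)/def2-TZVP: it held in eight of ten or more of these steps.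

For this step too the sum came within the allowance: 13.9 kcal/mol, 0.1 kcal/mol from its barrier at B3LYP-D3(BJ)/def2-TZVP; with nothing added the two barriers lie 4.1 kcal/mol apart; this step is one of the 95 steps counted.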